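`C=C/[CH:5]=[N+:1](/C)[CH2-:8].CS[C:2]#[C:6]C`

The question is which quantity changes from member to member along with the barrier in one cycloaddition when the group on C2 is varied.

The one position that varies is the group on C2, and four groups are tried there: methylthio, hydroxymethyl, trifluoromethyl and methoxy. The methylthio member serves as the drawn example: `C=C/[CH:5]=[N+:1](/C)[CH2-:8].CS[C:2]#[C:6]C>>C=C[C@H:5]1[N:1](C)[CH2:8][C:2](SC)=[C:6]1C`. The partner `C=C/[CH:5]=[N+:1](\[CH2-:8])C` is the same in all four members: it has a vinyl group on C5, a methyl group on N1 and a methylene end at C8, with a positive charge drawn on N1 and a negative charge drawn on C8. The other molecule carries a triple bond between C2 and C6, with a methyl group on C6 and the varied group on C2: `CC#CSC` in the methylthio member, `CC#CCO` in the hydroxymethyl member, `CC#CC(F)(F)F` in the trifluoromethyl member and `CC#COC` in the methoxy member.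

All four reactions make the same two bonds: C5-C6 forms and C8-C2 forms. In each drawn product N1, C5, C6, C2 and C8 make up a five-membered ring, with a double bond between C2 and C6 and a single bond between C5 and N1. The vinyl group stays on C5, and the methyl group of the triple-bonded partner stays on C6.

What differs sits on one atom of the triple bond. C2 is the carbon that takes up the new bond to C8, and every varied group is bound directly to it, so each group stands one bond away from the new C8-C2 bond and at the opposite end of the triple bond from the methyl group on C6. As drawn, the members fall into two pairs by the kind of atom bound to C2. In the methylthio member that atom is sulfur and in the methoxy member it is oxygen, each carrying a methyl group. In the other pair it is carbon: with two hydrogens and a hydroxyl group in the hydroxymethyl member, with three fluorine atoms in the trifluoromethyl member.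

The open questions are these. How high is the barrier in each member? Does the reaction energy change along with it? And what of the two new bonds at the transition state: how far have they come, and how long are they?

One convention comes in here: unless the sentence names something else, read every energy as electronic energy at ωB97M-V/def2-TZVP on geometries from B3LYP-D3(BJ)/def2-SVP in the gas phase and every barrier as measured from the separated molecules.

How high, then, are the barriers? The calculation places the members in rising order of the barrier in electronic energy above the separated molecules at ωB97M-V/def2-TZVP//B3LYP-D3(BJ)/def2-SVP in the gas phase: the trifluoromethyl member, -4.1 kcal/mol; the methylthio member, -0.8 kcal/mol; the hydroxymethyl member, 1.1 kcal/mol, and the methoxy member, 1.3 kcal/mol, about the same. Those values span a range of 5.4 kcal/mol between the lowest and the highest value of the barrier in electronic energy above the separated molecules at ωB97M-V/def2-TZVP//B3LYP-D3(BJ)/def2-SVP in the gas phase in the series.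

The reaction energy is the next quantity to ask about. The calculation arranges the members in rising order of the reaction energy in electronic energy between the separate, relaxed molecules of the two sides at ωB97M-V/def2-TZVP//B3LYP-D3(BJ)/def2-SVP in the gas phase: the methoxy member, -89.6 kcal/mol; the trifluoromethyl member, -86.6 kcal/mol; the methylthio member, -82.5 kcal/mol, and the hydroxymethyl member, -82.3 kcal/mol, about the same.

Does the reaction energy go along with the barrier here?

Among the four members, in two of the four pairs that differ in both, the lower barrier in electronic energy above the separated molecules at ωB97M-V/def2-TZVP//B3LYP-D3(BJ)/def2-SVP in the gas phase goes with the lower reaction energy between the separate, relaxed molecules of the two sides, in the other two with the higher: the two do not go one way together; in one further pair the barrier differs though the reaction energy does not.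

The next question is how far the two new bonds have come at the transition state. Here, the bond orders are of Wiberg's kind, in the IAO basis, at B3LYP-D3(BJ)/def2-SVP. In the calculation, the transition state is early in all four members. With sulfur on C2, C5-C6 stands at 17% of its change in bond order at the transition state of the methylthio member, and C8-C2 stands at 23% of its change in bond order. With oxygen on C2, C5-C6 stands at 11% of its change in bond order at the transition state of the methoxy member, and C8-C2 stands at 22% of its change in bond order. Among the groups with carbon on C2, C5-C6 stands at 17% of its change in bond order at the transition state of the hydroxymethyl member, and C8-C2 stands at 26% of its change in bond order. In the other member of that pair, C5-C6 stands at 13% of its change in bond order at the transition state of the trifluoromethyl member, and C8-C2 stands at 20% of its change in bond order.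

The same two bonds can also be read as distances between the reacting atoms. The optimised structures have C5-C6 measuring 2.59 Å at the transition state of the methylthio member and C5-C6 measuring 2.62 Å at the transition state of the hydroxymethyl member. Next stand C5-C6 measuring 2.73 Å at the transition state of the trifluoromethyl member and C5-C6 measuring 2.90 Å at the transition state of the methoxy member.

Does the C5-C6 distance at the transition state go along with the barrier?

Among the four members, in two of the four pairs that differ in both, the lower barrier in electronic energy above the separated molecules at ωB97M-V/def2-TZVP//B3LYP-D3(BJ)/def2-SVP in the gas phase goes with the shorter C5-C6 distance at the transition state, in the other two with the longer: the two do not go one way together; in one further pair the barrier differs though that distance does not.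

The other new bond is C8-C2, the one that ends on the carbon bearing the varied group. The saddle points line the members up in rising order of the length of C8-C2 at the transition state: the methoxy member, 2.30 Å, and the hydroxymethyl member, 2.31 Å, about the same; the methylthio member, 2.37 Å, and the trifluoromethyl member, 2.37 Å, about the same.

Does the C8-C2 distance at the transition state go along with the barrier?

Among the four members, in every pair that differs in both, the lower barrier in electronic energy above the separated molecules at ωB97M-V/def2-TZVP//B3LYP-D3(BJ)/def2-SVP in the gas phase goes with the longer C8-C2 distance at the transition state; in one further pair the barrier differs though that distance does not.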